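What happens to the atoms of this four-membered lactone when it splits into two ketenes, and how high is the barrier, depending on how it is calculated?

The reaction as drawn is `C/C(c1ccncc1)=[C:5]1\[CH2:3][C:8](=O)[O:1]1>>CC(c1ccncc1)=[C:5]=[O:1].O=[C:8]=[CH2:3]`. As drawn, from left to right, this step is a [2+2] cycloreversion of a 4-alkylidene beta-lactone to two ketenes.

Start with the groups that stand on the reacting atoms. The lactone ring of the reactant has four atoms. They run O1, C5, C3, C8 and back to O1. C5 is the ring carbon that carries the exocyclic double bond, and it holds no hydrogen. The other end of that double bond is a carbon bearing a methyl group and a pyridine ring, attached through the ring carbon opposite the ring nitrogen. C3 is a methylene group, set between C5 and C8. C8 is the carbonyl carbon of the lactone, double-bonded to an oxygen outside the ring and single-bonded to the ring oxygen O1. O1 links C8 to C5.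

Two ring bonds break, C3-C5 and C8-O1, and they lie on opposite sides of the ring. C3-C5 joins the methylene carbon to the alkylidene carbon, and C8-O1 joins the carbonyl carbon to the ring oxygen. The other two ring bonds stay in place: C3-C8 rises to a double bond, and O1-C5 rises to a double bond.

The ring is gone, and two ketenes stand in its place. In `CC(=[C:5]=[O:1])c1ccncc1`, C5 now bears O1 by a double bond, with the methyl group and the pyridine ring on its neighbouring carbon. In `[CH2:3]=[C:8]=O`, C8 bears its carbonyl oxygen, and C3 keeps its two hydrogens.

Gas phase, electronic energies, barriers from the reactant at its lowest located minimum; the geometries come from B3LYP-D3(BJ)/def2-SVP. At B3LYP-D3(BJ)/def2-SVP this step's barrier is 46.5 kcal/mol, at B3LYP-D3(BJ)/def2-TZVP 42.5 kcal/mol: a move by -4.0 kcal/mol. The class's own record, 42 steps computed alike: a median move of -4.1 kcal/mol, eight of ten from -4.5 kcal/mol to -3.4 kcal/mol: this step lies inside that span. The barrier at B3LYP-D3(BJ)/def2-SVP with the class's median added came within 0.7 kcal/mol of the barrier at B3LYP-D3(BJ)/def2-TZVP in eight of ten or more of these steps: allow for as much on a next step of the class. This step's own sum, 42.4 kcal/mol, misses its barrier at B3LYP-D3(BJ)/def2-TZVP by 0.1 kcal/mol: within the allowance; taken as it is, the barrier at B3LYP-D3(BJ)/def2-SVP misses that at B3LYP-D3(BJ)/def2-TZVP by 4.0 kcal/mol; this step is itself among the 42 steps counted.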